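Start with the drawing, as one would at the bench: `C/[C:9](=[CH:5]/[C:3](c1ccoc1)=[O:2])[O:7][SiH:8](C)C>>C[C:9](/[CH:5]=[C:3](/c1ccoc1)[O:2][SiH:8](C)C)=[O:7]`. On the left, C9 carries a methyl group and O7, and O7 carries the silicon, which bears two methyl groups and one hydrogen. C5 has a single hydrogen and links C9 to C3. C3 carries the furan ring and the carbonyl oxygen O2. As drawn, from left to right, this step is a 1,5-shift of a silyl group between the two oxygens of a silyl enol ether of a 1,3-dicarbonyl compound. So O2-Si8 forms and O7-Si8 breaks. Along the chain between the two oxygens, C9-O7 rises to a double bond, C5-C9 drops to a single bond, C3-C5 rises to a double bond and O2-C3 drops to a single bond.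

How hard should that be? The forecaster pictured silicon bridging O2 and O7 in a pentacoordinate-like transition state. The forecaster reasoned that silicon would tolerate such bridging well. It expected the geometric constraint of the ring and the bent carbonyl to push the barrier up. For the two ends of the step, the forecaster reasoned that both isomers would gain from conjugation of the furan ring. It expected conjugation with the carbonyl at C3 to be slightly stronger than conjugation with the enol ether double bond of the product. The two isomers should lie close in energy, with the reactant marginally favoured.

Now for numbers, and first the ground they stand on: the level is ωB97M-V/def2-TZVP//B3LYP-D3(BJ)/def2-SVP in the gas phase and the energies are given in electronic energy, unless something else is named; a barrier is counted from the reactant at its lowest located minimum. On that footing the calculation finds a barrier of 5.9 kcal/mol in electronic energy above the reactant at its lowest located minimum at ωB97M-V/def2-TZVP//B3LYP-D3(BJ)/def2-SVP in the gas phase. The blind forecast of 22.0 kcal/mol for the barrier in electronic energy above the reactant at its lowest located minimum at ωB97M-V/def2-TZVP//B3LYP-D3(BJ)/def2-SVP in the gas phase lies 16.1 kcal/mol over the calculated value.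

A synthetic chemist will want to know what that figure turns into as the energy term changes. Zero-point energy comes in first, and the count stands at a barrier of 5.7 kcal/mol in electronic energy with zero-point energy above the reactant at its lowest located minimum at ωB97M-V/def2-TZVP//B3LYP-D3(BJ)/def2-SVP in the gas phase. Enthalpy is the next term, with a barrier of 5.0 kcal/mol in enthalpy above the reactant at its lowest located minimum at ωB97M-V/def2-TZVP//B3LYP-D3(BJ)/def2-SVP in the gas phase. The step to free energy brings a barrier of 7.4 kcal/mol in free energy (harmonic, 1 atm) above the reactant at its lowest located minimum at ωB97M-V/def2-TZVP//B3LYP-D3(BJ)/def2-SVP in the gas phase. On the molar standard state, the figure is a barrier of 7.4 kcal/mol in free energy (harmonic, 1 M) above the reactant at its lowest located minimum at ωB97M-V/def2-TZVP//B3LYP-D3(BJ)/def2-SVP in the gas phase.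

The treatment of low modes after Grimme gives each vibration an entropy between that of a harmonic oscillator and that of a free rotor, the softer the vibration the closer to the rotor, while zero-point energy and enthalpy stay harmonic. With that treatment the calculation has a barrier of 6.7 kcal/mol in free energy (low modes after Grimme, 1 atm) above the reactant at its lowest located minimum at ωB97M-V/def2-TZVP//B3LYP-D3(BJ)/def2-SVP in the gas phase. The molar standard state then brings a barrier of 6.7 kcal/mol in free energy (low modes after Grimme, 1 M) above the reactant at its lowest located minimum at ωB97M-V/def2-TZVP//B3LYP-D3(BJ)/def2-SVP in the gas phase.

There is also the question of where the count begins. The minimum at the reactant end of the path is a starting point of its own, and from there the calculation has a barrier of 6.0 kcal/mol in electronic energy above the minimum at the reactant end of the path at ωB97M-V/def2-TZVP//B3LYP-D3(BJ)/def2-SVP in the gas phase.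

And where does the step lead? The path ends with a reaction energy in electronic energy between the minima at the two ends of the path at ωB97M-V/def2-TZVP//B3LYP-D3(BJ)/def2-SVP in the gas phase that comes to -0.5 kcal/mol. Beside it stands a reaction energy in electronic energy between the minima at the two ends of the path at B3LYP-D3(BJ)/def2-SVP in the gas phase that comes to -0.7 kcal/mol. The final figure is a reaction energy in electronic energy between the separate, relaxed molecules of the two sides at ωB97M-V/def2-TZVP//B3LYP-D3(BJ)/def2-SVP in the gas phase that comes to -0.7 kcal/mol. On the energy between the two sides, the blind forecast of 1.5 kcal/mol for the reaction energy in electronic energy between the separate, relaxed molecules of the two sides at ωB97M-V/def2-TZVP//B3LYP-D3(BJ)/def2-SVP in the gas phase lies 2.2 kcal/mol over the calculated value.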